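The bonds on our board in `[c:4]1(c(ccc2c1[nH]c(=O)c(C)c2-c1cc(OC)c(c(SC)c1)OC)OC)[O-:5].C[CH2:9][Br:8]>>CSc1c(OC)c(OC)cc(c1)-c1c2ccc([c:4]([O:5][CH2:9]C)c2[nH]c(=O)c1C)OC.[Br-:8]` are O5-C9, which forms, and C9-Br8, which breaks. O5 is bonded to C4, a ring carbon, and carries the formal negative charge of the substrate. C9 is the methylene carbon of the bromoethane, and Br8 leaves it as the bromide ion. The step is a substitution of halide by an aryloxide.

Let us put the open questions up for everyone to see. How high is the saddle point of this step? Does that height depend on which kind of energy we write down? And from where do we count it?

For a number to work with, barriers start from the isolated molecules, as gas-phase electronic energy, except where stated. Both energies and geometries were produced by a neural network potential, OrbMol v2. For this step we write up a barrier that comes to 3.7 kcal/mol in electronic energy above the separate molecules. The path was traced from one starting conformer.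

Now the second question. We go from the bare electronic energy to free energy, with its low modes treated after Grimme. In that treatment each vibration's entropy lies between that of a harmonic oscillator and that of a free rotor, the softer vibrations lying closer to the rotor, while zero-point energy and enthalpy stay harmonic. The barrier counted from the separated molecules goes up by 13.0 kcal/mol as free energy (1 atm, 298 K, Grimme's treatment of low modes) takes the place of electronic energy. The free-energy entry for the step is a barrier that comes to 16.7 kcal/mol in free energy above the isolated molecules.

Now the third question: where does the count begin? A step between two partners has two zeros to offer. Counting from the partners' complex instead of the separate molecules puts 12.2 kcal/mol on the electronic barrier. We write that second count down as a barrier that comes to 15.9 kcal/mol in electronic energy above the complex of both partners. In free energy the board carries a barrier that comes to 16.4 kcal/mol in free energy above the two partners' complex. The potential stands in for ωB97M-V with def2-TZVPD.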